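The forecaster thought of a difficult step the moment the structures went up. Here they are on our board: `Cl[c:4]1o[cH:6][cH:2][cH:1]1.FC(F)C[CH:8]=[O:3]>>FC(F)C[C@H:8]1[C@:4]2(Cl)O[C@@H:6]([CH:2]=[CH:1]2)[O:3]1`. As drawn, from left to right, this step is a hetero-Diels-Alder reaction of a diene with a heterodienophile. To fix our names, partner A is `Cl[c:4]1[cH:1][cH:2][cH:6]o1`, which bears C1, C2, C4 and C6, and partner B is `[O:3]=[CH:8]CC(F)F`, which bears O3 and C8.

Let us read the drawing slowly. Partner A is a five-membered ring with its oxygen between C4 and C6, and C4 carries the chlorine. Partner B is an aldehyde with C8 as the carbonyl carbon and O3 as its oxygen, and the chain on C8 ends in two fluorines. Two bonds form, C4-C8 and C6-O3. In the product the ring oxygen of partner A bridges C4 and C6. C1-C2 rises to a double bond, while C4-C1, C2-C6 and C8-O3 each drop to a single bond.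

The forecaster reasoned that partner A would have to surrender the stabilization of its ring. It thought that an aldehyde would be a weak partner for a neutral diene. The forecaster judged the difluoroethyl chain to be only a slight help. From all this one would expect a hard climb. The forecaster reasoned that C4-C8 would be the more advanced bond, with a nucleophilic C4 meeting an electrophilic C8. It expected C6-O3 to stay longer, because O3 should be a poorer partner. The forecaster reasoned that the step would release only a little energy and that partner A would be strongly distorted at the saddle point, so the transition state should sit midway along the path.

Now the calculation. The path we follow is the endo one, and at the transition state the reacting atoms form a ring of six atoms. The saddle point carries a single imaginary frequency of 507i cm-1, and along the path the bonds change in one stage.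

Before we talk energies, we agree on terms: here the level is ωB97M-V/def2-TZVP//B3LYP-D3(BJ)/def2-SVP in the gas phase, energies are told in electronic energy and a barrier is measured from the separated molecules, save where something else is named. What does it cost to bend each molecule for the encounter? The electronic distortion energy of partner A at B3LYP-D3(BJ)/def2-SVP in the gas phase, 30.2 kcal/mol, is larger than that of partner B, 19.8 kcal/mol. Against this bill we set an electronic interaction energy of -30.1 kcal/mol between the two distorted partners at the transition state at B3LYP-D3(BJ)/def2-SVP in the gas phase. The 30.2 kcal/mol of electronic energy to distort partner A, the 19.8 kcal/mol of electronic energy to distort partner B and the electronic interaction energy of -30.1 kcal/mol between them add up to the barrier of 19.9 kcal/mol in electronic energy above the separated molecules at B3LYP-D3(BJ)/def2-SVP in the gas phase. For the climb we now take a barrier that comes to 22.9 kcal/mol in electronic energy above the separated molecules at ωB97M-V/def2-TZVP//B3LYP-D3(BJ)/def2-SVP in the gas phase. The blind forecast of 30.0 kcal/mol for the barrier in electronic energy above the separated molecules at ωB97M-V/def2-TZVP//B3LYP-D3(BJ)/def2-SVP in the gas phase proved 7.1 kcal/mol too high. Between the two sides of the drawing the calculation has a reaction energy of -2.9 kcal/mol in electronic energy between the separate, relaxed molecules of the two sides at ωB97M-V/def2-TZVP//B3LYP-D3(BJ)/def2-SVP in the gas phase.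

How close do the atoms get? The optimised structure has C4-C8 at 1.87 Å at the transition state. The forecast of 2.05 Å for C4-C8 proved 0.18 Å too long. The finished bond comes to C4-C8 at 1.57 Å at the product end of the path. On the oxygen side we find C6-O3 at 2.02 Å at the transition state. The forecast of 2.25 Å for C6-O3 proved 0.23 Å too long. The end of the path brings C6-O3 at 1.46 Å at the product end of the path.

Next we look at the frontier orbitals, with the HOMO of partner A at -6.3 eV at B3LYP-D3(BJ)/def2-SVP and the LUMO of partner B at -1.2 eV at B3LYP-D3(BJ)/def2-SVP. The gap from the HOMO of partner A to the LUMO of partner B at B3LYP-D3(BJ)/def2-SVP, 5.1 eV, is smaller than the gap from the HOMO of partner B to the LUMO of partner A at B3LYP-D3(BJ)/def2-SVP, 7.5 eV.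

One more agreement before we count electrons: bond orders are Wiberg bond orders in the IAO basis and charges are IAO charges, at B3LYP-D3(BJ)/def2-SVP. Partner A has given up 0.28 e of charge at the transition state, and partner B has taken up 0.28 e of charge at the transition state. At the carbonyl oxygen we compare a charge of -0.38 e on O3 at the reactant end of the path with a charge of -0.50 e on O3 at the transition state. The carbonyl carbon offers a charge of 0.27 e on C8 at the reactant end of the path and a charge of 0.13 e on C8 at the transition state.

Around the ring of partner A we see a bond order of 1.60 for C1-C2, a bond order of 1.18 for C4-C1 and a bond order of 1.24 for C2-C6. The carbonyl group has a bond order of 1.34 for C8-O3. How far have the new bonds come? The saddle point holds a bond order of 0.58 for C4-C8 and a bond order of 0.36 for C6-O3. C4-C8 has covered 62% of the way to its product bond order, and C6-O3 has covered 40% of the way to its product bond order. The two forming bonds have made 51% of their change in bond order on average. The blind forecast that the transition state would be central holds: this is a central transition state.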